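Question: for the exchange `O[NH:1][CH3:2].N[NH:4][CH:8]=O>>N[NH:4][CH3:2].O=[CH:8][NH:1]O`, what would a reader of the bare structures forecast for the saddle point and its height, what does the calculation give, and how does each guess compare?

The forecaster pictured a double swap between two nitrogen atoms. It reasoned that a methyl carbon held between both nitrogens on one side would be a front-side substitution, and it judged that such a substitution should be very costly. It argued that the formyl carbon would have to become roughly tetrahedral, and that its amide stabilisation with the old nitrogen would be given up before the new one could replace it. The forecaster thought that nothing in the two molecules would ease the exchange, so a tall barrier was expected. The forecaster assumed that amide stabilisation would be alike on either nitrogen, so it expected the two sides to lie close in energy. The forecaster concluded that the transition state should therefore be central. The forecaster reasoned that a carbonyl carbon would accept a nucleophile more willingly than a methyl carbon would, so it expected the new bond to the formyl carbon to be the shorter of the two forming bonds.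

Now the structures as drawn. The reactants are `O[NH:1][CH3:2]` and `N[NH:4][CH:8]=O`. In the former, N1 carries a hydroxyl group and the methyl carbon C2. In the latter, N4 carries an amino group and the formyl carbon C8. The products are `N[NH:4][CH3:2]` and `O=[CH:8][NH:1]O`. Four bonds change between the two sides: C2-N4 forms, N1-C8 forms, C2-N1 breaks, and N4-C8 breaks. The reacting atoms N1, C2, N4 and C8 make up a ring of four atoms at the transition state.

For the geometry of that ring, the calculation gives C2-N4 at 2.24 Å and N1-C8 at 1.51 Å and C2-N1 at 2.13 Å and N4-C8 at 1.54 Å at the transition state. On the two bonds at the formyl carbon against those at the methyl carbon: C2-N4 at the transition state, 2.24 Å, is longer than N1-C8, 1.51 Å, and N4-C8 at the transition state, 1.54 Å, is shorter than C2-N1, 2.13 Å.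

A word on definitions comes next: the charges are IAO charges and the bond orders are of Wiberg's kind, in the IAO basis, at B3LYP-D3(BJ)/def2-SVP on the data set's geometries. At the methyl carbon the calculation gives a C2-N4 bond order of 0.39 at the transition state and a C2-N1 bond order of 0.42. At the formyl carbon it gives an N1-C8 bond order of 0.83 and an N4-C8 bond order of 0.80. On how far the forming bonds have come: C2-N4 has made 38% of its change in bond order, and N1-C8 has made 68% of its change in bond order. On the breaking bonds: C2-N1 has made 59% of its change in bond order, and N4-C8 has made 36% of its change in bond order. Over the whole ring, the four forming and breaking bonds have made 51% of their change in bond order on average. The charges found in the ring include a charge of -0.28 e on C2 and a charge of 0.30 e on C8.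

The question of height needs a convention: the level is B3LYP-D3/TZVP in the gas phase and the energies are given in electronic energy, unless something else is named; a barrier is counted from the separate reactants, each as the data set optimised it on its own. Bond orders and charges are ours, at B3LYP-D3(BJ)/def2-SVP on the geometries of the RGD1 data set; the energies are that set's own, at B3LYP-D3/TZVP; the set assigned the saddle point to this reaction with a trained classifier, and it reports no path followed from it at a DFT level. For the forward direction the calculation gives a barrier of 81.7 kcal/mol in electronic energy at B3LYP-D3/TZVP in the gas phase (above the separate reactants, each as the data set optimised it on its own). Between the two sides it gives a reaction energy of 8.0 kcal/mol in electronic energy at B3LYP-D3/TZVP in the gas phase (between the molecules of the two sides, each as the data set optimised it on its own). At this level, the calculation puts the two sides further apart in energy than was forecast. For the way back it gives a 73.8 kcal/mol reverse barrier in electronic energy at B3LYP-D3/TZVP in the gas phase (above the separate products, each as the data set optimised it on its own).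

The verdicts, item by item. On the height: the blind forecast of 62.0 kcal/mol for the barrier in electronic energy at B3LYP-D3/TZVP in the gas phase (above the separate reactants, each as the data set optimised it on its own) lies 19.7 kcal/mol under the calculated value. On the bond to the methyl carbon: the blind forecast of 2.05 Å for C2-N4 at the transition state is 0.19 Å shorter than the calculated value. On the bond to the formyl carbon: the forecast of 1.88 Å for N1-C8 is 0.37 Å longer than the calculated value. On the position of the saddle point: the blind forecast that the transition state would be central holds: the saddle point is central.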